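`N#C[C:2]([CH:8]=[CH2:5])=[CH2:1].CN(C)C(=O)[CH:7]=[CH2:4]`

Reading off the drawing: the cyano group sits on C2, an inner carbon of the diene `N#C[C:2]([CH:8]=[CH2:5])=[CH2:1]`, and the dimethylamide group sits on C7 of the dienophile `CN(C)C(=O)[CH:7]=[CH2:4]`. The other side of the step is one molecule, `CN(C)C(=O)[C@@H:7]1[CH2:5][CH:8]=[C:2](C#N)[CH2:1][CH2:4]1`. The step drawn here, read from left to right, is a Diels-Alder reaction.

Four carbons of the diene take part, C1, C2, C8 and C5, along with the two ends of the dienophile's double bond, C7 and C4. C1, C5 and C4 are unsubstituted methylene ends, and C8 and C7 each carry one hydrogen. Two bonds form between the molecules: C5-C7 joins one diene end to the amide-bearing carbon, and C1-C4 joins the other diene end to the methylene end of the dienophile. No link between two atoms is gone on the product side. What is gone is double-bond character: C2-C1 drops to a single bond, C5-C8 drops to a single bond, and C7-C4 drops to a single bond. C8-C2 rises to a double bond, the one double bond in the ring of the product. That carbon ring has six members. C7 is drawn with a defined configuration in the product, and the reactants have no stereocentre. The count of molecules is two on the left and one on the right.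

Each reaction energy is the difference between the separate, relaxed molecules of the two sides: what the product side has, less what the reactant side has; the class is one in which two molecules become one; a single level serves throughout, B3LYP-D3(BJ)/def2-SVP in the gas phase, for geometries and harmonic frequencies too. For this step the calculation gives a reaction energy of -49.9 kcal/mol in electronic energy and of -44.5 kcal/mol with zero-point energy: its correction is +5.4 kcal/mol. Zero-point energy is what vibrations hold even at absolute zero; one molecule made from two has more vibrations than the two had together. Over 22,029 computed steps of every class in which two molecules become one (up to 28 non-hydrogen atoms), +4.5 kcal/mol is the median correction, and from +3.4 kcal/mol to +5.6 kcal/mol lie four in five; without a class to go by, the estimate is the electronic reaction energy plus 4.5 kcal/mol, give or take 1.1 kcal/mol. That count is mostly of cycloadditions, though, and a whole class of any kind can lie outside its margin. Among 4,083 counted steps of this class the median correction is +5.1 kcal/mol; +3.6 kcal/mol to +5.6 kcal/mol holds four in five; this step's own correction lies inside that range. The class's rule gives a further step's reaction energy with zero-point energy as its electronic reaction energy plus 5.1 kcal/mol, give or take 1.5 kcal/mol, as far as that range reaches from the median; a margin here is on the correction alone, not on the reaction energy's own accuracy. On this step, by the count of molecules alone, -49.9 kcal/mol plus 4.5 kcal/mol gives -45.4 kcal/mol, 0.9 kcal/mol from the computed -44.5 kcal/mol: inside the count's margin of 1.1 kcal/mol. The class's rule yields -49.9 kcal/mol plus 5.1 kcal/mol, that is -44.8 kcal/mol, and leaves 0.3 kcal/mol to the computed -44.5 kcal/mol: inside the class's margin of 1.5 kcal/mol; on this step the class's rule is the closer of the two.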